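`CC[C:7](=[O:3])/[C:2](OC(C)=O)=[C:6](/C)[O:4][C:5](C)=O>>CC/[C:7]([O:3][C:5](C)=O)=[C:2](\OC(C)=O)[C:6](C)=[O:4]`

`CC[C:7](=[O:3])/[C:2](c1ccoc1)=[C:6](/C)[O:4][C:5](C)=O>>CC/[C:7]([O:3][C:5](C)=O)=[C:2](\c1ccoc1)[C:6](C)=[O:4]`

Each of the two reactions drawn here, read from left to right, is a 1,5-shift of an acyl group between the two oxygens of an enol ester of a 1,3-dicarbonyl compound.

The single change between the two structures stands on C2: the acetoxy member bears an acetoxy group there, the 3-furyl member a 3-furyl group. The acetoxy group is joined to C2 through its ester oxygen. The 3-furyl group is a five-membered ring of four carbons and one oxygen, joined to C2 through a ring carbon. The rest of the two reactants is the same. In each, C7 is a ketone carbon that carries an ethyl group and a double bond to O3. C7 is bonded to C2, and C2 is double-bonded to C6. C6 carries a methyl group and O4, and O4 holds the acetyl group whose carbonyl carbon is C5.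

In both reactions O3-C5 forms and O4-C5 breaks. The acetyl group thus passes from one oxygen to the other along the chain O3, C7, C2, C6, O4. C7-C2 rises to a double bond, and C6-O4 rises to a double bond. O3-C7 drops to a single bond, and C2-C6 drops to a single bond.

C2 is the middle atom of that chain. It is bonded to neither oxygen and to neither end of a bond that forms or breaks, and its group is untouched in both reactions. Each product is again an enol ester, with the acetyl group on O3. C7 now carries the ethyl group and O3, and C6 is a ketone carbon bearing its methyl group.

Both levels are asked on one set of geometries, optimised at B3LYP-D3(BJ)/def2-SVP; a barrier means, for both members, the height above the reactant at its lowest located minimum; the barriers are told in electronic energy, in the gas phase; no lower barrier is named where the two lie within 1.0 kcal/mol.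

At B3LYP/def2-SVP one finds a barrier of 14.3 kcal/mol for the acetoxy member and of 12.5 kcal/mol for the 3-furyl member: the 3-furyl member has the lower one, by 1.8 kcal/mol.

At B3LYP-D3(BJ)/def2-SVP the calculation gives 13.6 kcal/mol for the acetoxy member and 12.2 kcal/mol for the 3-furyl member; between the two lies a gap of 1.4 kcal/mol, the 3-furyl member being the lower.

The barriers move by -0.7 kcal/mol for the acetoxy member and by -0.3 kcal/mol for the 3-furyl member between B3LYP/def2-SVP and B3LYP-D3(BJ)/def2-SVP; with its sign, as the 3-furyl member's barrier less the acetoxy member's, the gap reads -1.8 kcal/mol and then -1.4 kcal/mol: a move of 0.4 kcal/mol.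

Across 311 counted pairs of 235 reactions in this class, a single barrier moves by a median of 0.6 kcal/mol, the gap of a pair by a median of 0.2 kcal/mol, signs left aside; eight of ten gaps keep within 1.0 kcal/mol; 179 of the pairs have a gap that is called at B3LYP/def2-SVP: at B3LYP-D3(BJ)/def2-SVP the order is kept in 159 of these, turned round in none and too close to call in 20; the count holds this pair too.

Turning to a further pair of the class, the gap at B3LYP-D3(BJ)/def2-SVP is usually found within 1.0 kcal/mol of the gap at B3LYP/def2-SVP; a barrier by itself moves by 0.6 kcal/mol in the median, at least twice as far as a gap (0.2 kcal/mol); none of these numbers says how accurate either level is.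

This pair's gap moves by 0.4 kcal/mol, within the 1.0 kcal/mol that eight of ten keep; and the order stands: the lower barrier is the 3-furyl member's at B3LYP/def2-SVP and at B3LYP-D3(BJ)/def2-SVP.

How often such an estimate holds was counted on some computed cases of the class; for further cases it may hold less often.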